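`c1ccc([C:8]#[N+:3][S-:7])cc1.Clc1cccc([CH:1]=[CH2:4])c1`

The two reactions differ in one group, the substituent on C1 of the alkene: a 3-chlorophenyl group in one member, a cyclopropyl group in the other. The alkenes are `C=Cc1cccc(Cl)c1` and `C=CC1CC1`, and each meets the same molecule, `[S-:7][N+:3]#[C:8]c1ccccc1`, whose C8 and S7 stand at the two ends of the chain C8, N3, S7. As drawn, the 3-chlorophenyl member runs `c1ccc([C:8]#[N+:3][S-:7])cc1.Clc1cccc([CH:1]=[CH2:4])c1>>Clc1cccc([C@@H:1]2[S:7][N:3]=[C:8](c3ccccc3)[CH2:4]2)c1`, and the cyclopropyl member runs `c1ccc([C:8]#[N+:3][S-:7])cc1.C1CC1[CH:1]=[CH2:4]>>c1ccc([C:8]2=[N:3][S:7][C@@H:1](C3CC3)[CH2:4]2)cc1`. In both, S7-C1 forms, C8-C4 forms, a ring closes through C1, S7, N3, C8 and C4, C8-N3 drops from a triple to a double bond, and C4-C1 drops to a single bond. The varied group sits directly on C1, an atom that gains a bond, and next to C4, the methylene end that gains the other new bond.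

What the change does is open. How high is the barrier in each member? At the transition state, how far has S7-C1 come, the bond at the carbon that carries the group, and how far has C8-C4 come? What charge sits on S7 and on C1 at that point, and where does each step end?

For the height of the barrier, one convention applies: unless something else is named, an energy here is an electronic energy at ωB97M-V/def2-TZVP on geometries from B3LYP-D3(BJ)/def2-SVP in the gas phase and a barrier is counted from the separated molecules. In the calculation, from the cyclopropyl member to the 3-chlorophenyl member the barrier in electronic energy above the separated molecules at ωB97M-V/def2-TZVP//B3LYP-D3(BJ)/def2-SVP in the gas phase goes down by 1.9 kcal/mol, from 9.6 kcal/mol to 7.7 kcal/mol.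

The transition states of the two members come next. Charges are IAO charges and bond orders are Wiberg bond orders in the IAO basis, at B3LYP-D3(BJ)/def2-SVP. Along the path of each reaction, the transition state is early in both members. The group stands on C1. The bond to ask about now is S7-C1, and then C8-C4, the bond at the methylene end. How far has each come, and what charges do C8 and C4 carry in the two members? The two members are about the same in the share of its change in bond order that C8-C4 has made, the share of its change in bond order that S7-C1 has made, the charge on C8 and the charge on C4, all at the transition state.

The charges at the two ends of S7-C1 are the next point. At the sulfur end, the charge on S7 at the transition state of the 3-chlorophenyl member, 0.03 e, is more positive than that at the transition state of the cyclopropyl member, 0.00 e. At the carbon end, C1 carries -0.10 e on C1 at the transition state of the cyclopropyl member, against -0.12 e on C1 at the transition state of the 3-chlorophenyl member.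

Both reactions close the same ring, and each product keeps its group on C1. The reaction energy in electronic energy between the separate, relaxed molecules of the two sides at ωB97M-V/def2-TZVP//B3LYP-D3(BJ)/def2-SVP in the gas phase for the cyclopropyl member, -52.0 kcal/mol, is lower than that for the 3-chlorophenyl member, -50.7 kcal/mol. And how high are the two barriers at the level that supplied the geometries? The barrier in electronic energy above the separated molecules at B3LYP-D3(BJ)/def2-SVP in the gas phase for the cyclopropyl member, 4.6 kcal/mol, is higher than that for the 3-chlorophenyl member, 2.5 kcal/mol.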